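`N#CC[N:6]=[N+:3]=[N-:1].CCOC(=O)C[C:7]#[CH:4]`

Question: what does the group on the methylene of a terminal alkyne do to the barrier of its cycloaddition with an azide, and what else changes from member to member?

The azide `N#CC[N:6]=[N+:3]=[N-:1]` carries a cyanomethyl group on N6, while N3 stands in the middle of the nitrogen chain and N1 at its free end. As drawn, N3 bears a positive formal charge and N1 a negative one. On the alkyne, C4 bears a hydrogen and C7 bears a methylene, and the group that varies sits on that methylene. One saturated carbon therefore stands between this group and the triple bond in every member. The reaction of the ethoxycarbonyl member, as drawn, is `N#CC[N:6]=[N+:3]=[N-:1].CCOC(=O)C[C:7]#[CH:4]>>CCOC(=O)C[c:7]1[n:1][n:3][n:6](CC#N)[cH:4]1`.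

In all five members two bonds form, N6-C4 and N1-C7. The product, here `CCOC(=O)C[c:7]1[cH:4][n:6](CC#N)[n:3][n:1]1`, contains a ring of five atoms, three of them nitrogen and two of them carbon. Around this ring run C7, N1, N3, N6 and C4. The cyanomethyl group stays on N6, the hydrogen stays on C4, and the methylene stays on C7.

The azide is the same throughout, and only the alkyne changes. As drawn, the members fall into three groups. The ethoxycarbonyl member, `C#CCC(=O)OCC`, has an ester group on the methylene. Three members have a methoxy-substituted benzene ring there: `C#CCc1cccc(OC)c1`, `C#CCc1ccc(OC)cc1` and `C#CCc1ccccc1OC`. Their methoxy group stands next to the ring carbon that bears the methylene in the 2-methoxyphenyl member and opposite that carbon in the 4-methoxyphenyl member. In the 3-methoxyphenyl member it stands one ring position further round than in the 2-methoxyphenyl member. The remaining member, `C#CCc1cccnc1`, has a 3-pyridyl ring, with a nitrogen in the ring.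

From the structures alone, one would expect the group to reach the alkyne only by induction through the methylene. The forecaster reasoned that a stronger pull on the alkyne would give a slightly lower barrier. It judged that the ester group would be the strongest inductive acceptor, and it expected that the ethoxycarbonyl member would have the lowest barrier. The forecaster argued that the pyridyl ring would pull harder than a methoxy-substituted benzene ring, and that the 3-pyridyl member should come next. The forecaster thought that the methoxy group of the 3-methoxyphenyl member would act mainly by induction, whereas its donation into the ring should offset that in the 4-methoxyphenyl member. The 3-methoxyphenyl member should then sit slightly below the 4-methoxyphenyl member. The forecaster expected that the oxygen of the 2-methoxyphenyl member would lie close to C7 and N1, and that repulsion from its lone pairs should give this member the highest barrier of the set.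

The energies come next. Energies are given in electronic energy at ωB97M-V/def2-TZVP//B3LYP-D3(BJ)/def2-SVP in the gas phase and a barrier is counted from the separated molecules, unless something else is named. The blind forecast that the barriers would rise in the order the ethoxycarbonyl member, the 3-pyridyl member, the 3-methoxyphenyl member, the 4-methoxyphenyl member and the 2-methoxyphenyl member stays open: the calculation does not settle it: in rising order of the barrier in electronic energy above the separated molecules at ωB97M-V/def2-TZVP//B3LYP-D3(BJ)/def2-SVP in the gas phase: the 2-methoxyphenyl member, 18.4 kcal/mol, and the 4-methoxyphenyl member, 19.0 kcal/mol, and the ethoxycarbonyl member, 19.0 kcal/mol, and the 3-methoxyphenyl member, 19.1 kcal/mol, and the 3-pyridyl member, 19.4 kcal/mol, about the same. Across the series the calculation gives a range of 1.0 kcal/mol between the lowest and the highest value of the barrier in electronic energy above the separated molecules at ωB97M-V/def2-TZVP//B3LYP-D3(BJ)/def2-SVP in the gas phase in the series. Barriers taken at the level of the geometry optimisation show a range of 0.9 kcal/mol between the lowest and the highest value of the barrier in electronic energy above the separated molecules at B3LYP-D3(BJ)/def2-SVP in the gas phase in the series.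

What else changes from member to member? The reaction energy is the quantity to take up now. For the ester the calculation arrives at a reaction energy for the ethoxycarbonyl member of -76.7 kcal/mol in electronic energy between the separate, relaxed molecules of the two sides at ωB97M-V/def2-TZVP//B3LYP-D3(BJ)/def2-SVP in the gas phase. The methoxyphenyl rings begin with a reaction energy for the 3-methoxyphenyl member of -74.6 kcal/mol in electronic energy between the separate, relaxed molecules of the two sides at ωB97M-V/def2-TZVP//B3LYP-D3(BJ)/def2-SVP in the gas phase. Beside it stands a reaction energy for the 4-methoxyphenyl member of -75.3 kcal/mol in electronic energy between the separate, relaxed molecules of the two sides at ωB97M-V/def2-TZVP//B3LYP-D3(BJ)/def2-SVP in the gas phase. Then comes a reaction energy for the 2-methoxyphenyl member of -75.7 kcal/mol in electronic energy between the separate, relaxed molecules of the two sides at ωB97M-V/def2-TZVP//B3LYP-D3(BJ)/def2-SVP in the gas phase. There remains a reaction energy for the 3-pyridyl member of -74.4 kcal/mol in electronic energy between the separate, relaxed molecules of the two sides at ωB97M-V/def2-TZVP//B3LYP-D3(BJ)/def2-SVP in the gas phase.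

The transition state is the next place to look. Bond orders are Wiberg bond orders in the IAO basis, at B3LYP-D3(BJ)/def2-SVP. The transition state is early in all five members. How far have the forming bonds come in each member? On average the two forming bonds stand at 21% of their change in bond order at the transition state of the ethoxycarbonyl member, and on average the two forming bonds stand at 21% of their change in bond order at the transition state of the 3-methoxyphenyl member. Among the other two methoxyphenyl rings, on average the two forming bonds stand at 21% of their change in bond order at the transition state of the 4-methoxyphenyl member, and on average the two forming bonds stand at 21% of their change in bond order at the transition state of the 2-methoxyphenyl member. On average the two forming bonds stand at 22% of their change in bond order at the transition state of the 3-pyridyl member.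

What are the two forming distances themselves? The optimised structures have 2.22 Å for N6-C4 and 2.19 Å for N1-C7 at the transition state of the 3-methoxyphenyl member, and 2.21 Å for N6-C4 and 2.18 Å for N1-C7 at the transition state of the 3-pyridyl member. N6-C4 at the transition state of the ethoxycarbonyl member, 2.21 Å, and N1-C7, 2.19 Å, are about the same. N1-C7 at the transition state of the 2-methoxyphenyl member, 2.19 Å, is shorter than N6-C4, 2.23 Å, and N1-C7 at the transition state of the 4-methoxyphenyl member, 2.18 Å, is shorter than N6-C4, 2.23 Å.

How evenly do the two bonds change? The computed saddle points have a synchronicity of 1.00 at the transition state of the ethoxycarbonyl member and a synchronicity of 0.98 at the transition state of the 4-methoxyphenyl member. The remaining three members have a synchronicity of 0.99 at the transition state of the 3-methoxyphenyl member, a synchronicity of 0.99 at the transition state of the 2-methoxyphenyl member and a synchronicity of 0.99 at the transition state of the 3-pyridyl member. For the member with the widest pair of distances in this list of comparisons, the bond picture is plain: at the transition state of the 4-methoxyphenyl member, N1-C7 and N6-C4 are about equally far along.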